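`C[C:7](=[O:8])[N:2](C)[SiH2:9]C1CCC1`

C7 carries a methyl group, a double bond to O8 and a single bond to N2. N2 bears a methyl group and Si9, and Si9 bears two hydrogens and a cyclobutyl ring. As drawn, the reaction is `C[C:7](=[O:8])[N:2](C)[SiH2:9]C1CCC1>>C/[C:7]([O:8][SiH2:9]C1CCC1)=[N:2]\C`.

As drawn, from left to right, this step is a 1,3-shift of a silyl group from nitrogen to oxygen.

Reading the two sides against each other, the Si9-O8 bond forms and the Si9-N2 bond breaks, while N2-C7 rises to a double bond and C7-O8 drops to a single bond. What has to be known, then, is how much this costs and where it ends.

What might the structures alone suggest? The forecaster pictured Si9 bridging N2 and O8 at the saddle point. It reasoned that silicon should tolerate such bridging fairly well. It thought the oxygen should already lie close to silicon, and it assumed that the substituents would matter little. The forecaster argued that the strong Si9-N2 bond would still have to be stretched, and that this should keep the shift from being trivial. On the energy of the product, the forecaster reasoned that the Si9-O8 bond should be the stronger of the two silicon bonds. It argued that the amide unit should lose more stabilisation than the product unit would gain. The forecaster concluded that these effects would largely cancel, and that the product would lie slightly uphill.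

How high is the saddle point, and counted from what? Unless something else is named, barriers are counted from the reactant at its lowest located minimum and given in electronic energy, in the gas phase, at ωB97M-V/def2-TZVP//B3LYP-D3(BJ)/def2-SVP. The calculation arrives at a barrier of 12.7 kcal/mol at ωB97M-V/def2-TZVP//B3LYP-D3(BJ)/def2-SVP in the gas phase, in electronic energy, above the reactant at its lowest located minimum. The blind forecast of 25.0 kcal/mol for the barrier in electronic energy above the reactant at its lowest located minimum at ωB97M-V/def2-TZVP//B3LYP-D3(BJ)/def2-SVP in the gas phase turned out 12.3 kcal/mol too high.

Does the figure depend on where the count begins? The reactant end of the path offers a second starting point, and from there the calculation gives a barrier of 11.5 kcal/mol at ωB97M-V/def2-TZVP//B3LYP-D3(BJ)/def2-SVP in the gas phase, in electronic energy, above the minimum at the reactant end of the path.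

Does the figure depend on the level of theory? On the geometries optimised at B3LYP-D3(BJ)/def2-SVP, the saddle point's and those of the minima on both sides, the barrier in electronic energy above the reactant at its lowest located minimum in the gas phase comes to 15.0 kcal/mol at B3LYP-D3(BJ)/def2-SVP, 15.8 kcal/mol at M06-2X/6-311+G(d,p), 12.2 kcal/mol at PBE0-D3(BJ)/def2-TZVP and 12.7 kcal/mol at ωB97M-V/def2-TZVP. How far does each level stand from the one used for the geometries? In one case, with B3LYP-D3(BJ)/def2-SVP as the reference, PBE0-D3(BJ)/def2-TZVP//B3LYP-D3(BJ)/def2-SVP gives a barrier, counted from the reactant at its lowest located minimum, that is 2.8 kcal/mol lower, in electronic energy in the gas phase. In the other, with B3LYP-D3(BJ)/def2-SVP as the reference, M06-2X/6-311+G(d,p)//B3LYP-D3(BJ)/def2-SVP moves the barrier, counted from the reactant at its lowest located minimum, by no more than 0.8 kcal/mol, in electronic energy in the gas phase: the two values count as about the same.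

Where does the step lead? The step has a reaction energy of 4.3 kcal/mol at ωB97M-V/def2-TZVP//B3LYP-D3(BJ)/def2-SVP in the gas phase, in electronic energy, between the reactant and the product, each at its lowest located minimum. The blind forecast of 2.0 kcal/mol for the reaction energy in electronic energy between the reactant and the product, each at its lowest located minimum at ωB97M-V/def2-TZVP//B3LYP-D3(BJ)/def2-SVP in the gas phase turned out 2.3 kcal/mol too low. The path has a reaction energy of 3.2 kcal/mol at ωB97M-V/def2-TZVP//B3LYP-D3(BJ)/def2-SVP in the gas phase, in electronic energy, between the minima at the two ends of the path. The same path has a reaction energy of 4.3 kcal/mol at B3LYP-D3(BJ)/def2-SVP in the gas phase, in electronic energy, between the minima at the two ends of the path.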